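Picture what the forecaster had to work with, and what it lacked. It had the drawn reactant `C[N:8](C)[CH:3]1C[N:5]([C:6](=O)O)C1`, the two drawn products `C1[N:5]2C[CH:3]12` and `C[N:8](C)[C:6](=O)O`, and the list of bonds that change. It had no geometry, no energy and no bond order. You can read the same things off the drawing. In the reactant a four-membered ring carries a dimethylamino group on C3, through N8, and the ring nitrogen N5 carries a carboxyl group, through C6. What has to change? C3-N5 forms, N8-C6 forms, C3-N8 breaks and N5-C6 breaks. In the products N5 is bonded to C3, which gives a bicyclic amine, and C6 sits on N8, which gives the dimethylcarbamic acid.

How did the forecast get from there to its guesses? The forecaster reasoned that an exchange of single bonds among four atoms is costly, because the new bonds would have to form with poor overlap while the old ones were largely intact. The forecaster thought N5 a poor nucleophile toward C3, since its lone pair should be shared with the carboxyl group. The forecaster judged N8 a poor leaving group as well. On the other side of the balance, it reasoned that N5 should lie close to C3 in the small ring, so that the new bond would need no large motion. From all this the forecaster expected a very high barrier. The forecaster pictured the bicyclic product as costly in energy, and it concluded that the transition state should be late. For the lengths, the forecaster expected C3-N5 to be well advanced and C3-N8 to be substantially stretched.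

Bond orders (Wiberg, IAO basis) and IAO charges are ours, at B3LYP-D3(BJ)/def2-SVP on the geometries of the RGD1 data set. The saddle point and the energies are that set's own: electronic energies at B3LYP-D3/TZVP in the gas phase, each side as the set optimised it, each molecule on its own. The set assigned the saddle point to this reaction with a trained classifier, and it reports no path followed from it at a DFT level.

Take the geometry of the four reacting atoms, which form a ring of four at the saddle point. Where does the new ring bond stand? The optimised saddle point has C3-N5 measuring 1.86 Å at the transition state. The forecast of 1.85 Å for C3-N5 was 0.01 Å too short, which counts as a hit. Now the bond to the departing amine nitrogen, where the calculation finds C3-N8 measuring 2.35 Å. On that distance, the forecast of 2.05 Å for C3-N8 was 0.30 Å too short. The carboxyl carbon sits between its two nitrogens with N8-C6 measuring 1.55 Å and N5-C6 measuring 1.65 Å.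

How far has each bond come in bond order? For the two bonds at N8: C3-N8 has made 72% of its change in bond order, and N8-C6 has made 68% of its change in bond order. For the two bonds at N5, you find that C3-N5 has made 45% of its change in bond order, and N5-C6 has made 42% of its change in bond order. The four forming and breaking bonds have made 56% of their change in bond order on average. As to the place of the saddle point between the two sides, the blind forecast that the transition state would be late does not hold: the transition state is central.

That leaves the energies. For the products, the data set's energies give a reaction energy that comes to 39.1 kcal/mol. For the way back there is a 59.5 kcal/mol reverse barrier above the separate products. And how high is the forward climb? It comes out as a 98.6 kcal/mol barrier above the reactant. The blind forecast of 65.0 kcal/mol for the barrier was 33.6 kcal/mol too low.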